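Put this reaction on the board and read it with me: `C#[C:7][C:3]1(C)[O:5][CH:4]1[N:1]=[CH2:6]>>C#[C:7][CH2:6]/[N:1]=[CH:4]\[C:3](C)=[O:5]`. What was the forecaster's first thought, with only these structures in view? The forecaster thought of one rearrangement in which the alkynyl group would migrate while the three-membered ring would unravel.

Before we follow that thought, read the drawing for yourself. C3, C4 and O5 form a three-membered ring. C3 carries a methyl group and the alkynyl group, which is attached through C7. C4 carries N1, and N1 is doubly bonded to the methylene end, C6. On the product side C6-C7 forms, while C3-C7 breaks and C4-O5 breaks. C3-O5 rises to a double bond, C4-N1 rises to a double bond, and C6-N1 drops to a single bond.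

Now back to the reasoning. The forecaster reasoned that the lone pair on N1 would assist the departure of O5 from C4, and it expected O5 to leave with partial alkoxide character. C4-O5 should therefore be clearly broken at the transition state, with O5 still near C4. The forecaster judged the alkynyl group to be a poor migrating group. C7 would also have to approach a carbon still bonded as an imine carbon, and that should leave C6-C7 as a long partial bond. The forecaster concluded that advanced breaking with a still long new bond would make the transition state central. The forecaster thought the whole shift awkward, and it judged the barrier from that awkwardness and from the poor migrating group.

So what does the calculation give you? At the transition state the reacting atoms form a ring of six atoms. The saddle point has a single imaginary frequency of 582i cm-1, and the path runs in one stage. What moves in that mode? Of the stretching of the three forming and breaking bonds in the imaginary mode, C6-C7 makes up 81%.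

Take the new bond next. The optimised structures have C6-C7 measuring 1.46 Å at the product end of the path, against C6-C7 measuring 1.98 Å at the transition state. The forecast of 2.20 Å for C6-C7 was 0.22 Å too long.

Now the ring bond that opens. Here you find C4-O5 measuring 1.42 Å at the reactant end of the path, against C4-O5 measuring 2.08 Å at the transition state. The forecast of 2.00 Å for C4-O5 was 0.08 Å too short, which counts as a hit.

And the bond that the alkynyl group leaves? It shows C3-C7 measuring 1.45 Å at the reactant end of the path, against C3-C7 measuring 1.60 Å at the transition state.

How far has each bond come? You need a measure for that, and the bond orders are of Wiberg's kind, in the IAO basis and the charges are IAO charges, at B3LYP-D3(BJ)/def2-SVP. The new bond reaches a bond order of 0.41 for C6-C7 at the transition state, and C6-C7 has made 39% of its change in bond order. The bond to the departing group keeps a bond order of 0.81 for C3-C7, and C3-C7 has made 22% of its change in bond order. The ring bond retains a bond order of 0.28 for C4-O5, and C4-O5 has made 74% of its change in bond order. The three bonds around them show a bond order of 1.21 for C3-O5, a bond order of 1.68 for C4-N1 and a bond order of 1.41 for C6-N1. On average the three forming and breaking bonds stand at 45% of their change in bond order.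

What of the overall look of the saddle point? The blind forecast that the transition state would be central holds: the transition state is central. And the sequence? Along the path C6-C7 lags behind C4-O5, and along the path C3-C7 lags behind C6-C7.

That leaves the energies, and you need their convention in front of you: unless something else is named, an energy here is an electronic energy at ωB97M-V/def2-TZVP on geometries from B3LYP-D3(BJ)/def2-SVP in the gas phase, and a barrier is counted from the minimum at the reactant end of the path. For the whole step the calculation gives a reaction energy of -13.8 kcal/mol in electronic energy between the minima at the two ends of the path at ωB97M-V/def2-TZVP//B3LYP-D3(BJ)/def2-SVP in the gas phase. How high is the climb? With the saddle point and the minima on both sides kept as optimised at B3LYP-D3(BJ)/def2-SVP, the barrier in electronic energy above the minimum at the reactant end of the path in the gas phase comes to 42.3 kcal/mol at B3LYP-D3(BJ)/def2-SVP, 52.8 kcal/mol at M06-2X/def2-TZVP and 49.7 kcal/mol at ωB97M-V/def2-TZVP. The blind forecast of 38.0 kcal/mol for the barrier in electronic energy above the minimum at the reactant end of the path at ωB97M-V/def2-TZVP//B3LYP-D3(BJ)/def2-SVP in the gas phase was 11.7 kcal/mol too low.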